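Bonds to make and break in `CCC[C:9]#[C:4][CH2:5][N+:2](C)(C)[O-:6]>>CCC[C:9](=[C:4]=[CH2:5])[O:6][N:2](C)C`: C9-O6 forms and C5-N2 breaks.

As drawn, from left to right, this step is a [2,3] shift of propargylamine N-oxides to O-allenyl hydroxylamines.

Reactant first. N2 is a nitrogen with four neighbours and a formal positive charge: two methyl groups, the methylene carbon C5, and O6, which holds the formal negative charge. C5 links N2 to the alkyne, with C4 as the alkyne carbon on the side of C5 and C9 as the other one. C9 carries a propyl group and no hydrogen. Product next. C5 is the methylene end of an allene, C4 its centre and C9 its substituted end, with the propyl group and O6 as the two substituents. C4-C5 rises to a double bond, and C9-C4, drawn triple in the reactant, is drawn double in the product. N2 has three neighbours in the product, the two methyl carbons and O6. The product has no formal charges.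

Each barrier stands above the reactant at its lowest located minimum; the geometries are those optimised in the gas phase, and a solvent model enters by single-point energies on them; every barrier here is an electronic energy at B3LYP-D3(BJ)/def2-SVP. For this step a barrier of 13.4 kcal/mol in the gas phase stands beside one of 18.0 kcal/mol in a conductor-like polarizable continuum model of acetonitrile; the shift with the change of medium is +4.6 kcal/mol. Across the 36 steps counted in this class, the median of the shifts is +2.7 kcal/mol, and +1.8 kcal/mol to +4.4 kcal/mol is the span of eight in ten; this step is not one of the counted; it lies above that span. For a further step that belongs to this class, its barrier in the gas phase plus 2.7 kcal/mol stands for the one in the conductor-like model of acetonitrile; the margin that goes with the estimate is 1.7 kcal/mol, the farthest that the span runs from its median; the margin speaks of the shift alone and leaves open whether the continuum model is right; at 1.7 kcal/mol the margin is over half of the median's 2.7 kcal/mol: the rule says which way the barrier shifts rather than how far. With this step's own numbers the rule reads 13.4 kcal/mol plus 2.7 kcal/mol, or 16.1 kcal/mol; in the conductor-like model of acetonitrile the calculation finds 18.0 kcal/mol, a distance of 1.9 kcal/mol, outside the margin; with nothing added the gap would be 4.6 kcal/mol. On the same geometries the more reliable ωB97M-V/def2-TZVP gives this step a gas-phase barrier of 23.0 kcal/mol.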